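Bonds to keep track of in `FC(F)/[CH:4]=[CH:6]\[CH2:1][SiH3:8]>>FC(F)[C@H:4]([CH:6]=[CH2:1])[SiH3:8]`: Si8-C4 forms and Si8-C1 breaks. The silyl group leaves C1 and ends up on C4, the carbon that carries the difluoromethyl group. C1-C6 rises to a double bond and C6-C4 drops to a single bond. As drawn, from left to right, this step is a 1,3-silyl shift of an allylsilane.

Note to self: one saddle point, several numbers for its barrier, all of them correct. Questions for later: how high is it, counted from where, and in which kind of energy? What happens to the number on the same geometries at other levels? What happens to it in a solvent model?

Only one molecule takes part, so the count starts from a minimum of that molecule. Before any number, the convention: barriers are counted from the reactant at its lowest located minimum; unless something else is named they are given in electronic energy, in the gas phase, at ωB97M-V/def2-TZVP//B3LYP-D3(BJ)/def2-SVP. For this saddle point the calculation has a barrier in electronic energy above the reactant at its lowest located minimum at ωB97M-V/def2-TZVP//B3LYP-D3(BJ)/def2-SVP in the gas phase that comes to 48.0 kcal/mol. The path itself has a minimum at its reactant end, and that is a starting point of its own. Counted that way, the path has a barrier in electronic energy above the minimum at the reactant end of the path at ωB97M-V/def2-TZVP//B3LYP-D3(BJ)/def2-SVP in the gas phase that comes to 47.7 kcal/mol.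

Same saddle point, same structures, now other levels. Keeping the structures of the saddle point and of the minima on both sides as B3LYP-D3(BJ)/def2-SVP gave them, the barrier in electronic energy above the reactant at its lowest located minimum in the gas phase is 49.7 kcal/mol at B3LYP-D3(BJ)/def2-SVP, 49.4 kcal/mol at B3LYP-D3(BJ)/6-31G(d), 48.0 kcal/mol at M06-2X/6-311+G(d,p), 46.8 kcal/mol at M06-2X/def2-TZVP and 48.0 kcal/mol at ωB97M-V/def2-TZVP. Worth writing each one down against the level that produced the geometry. To begin with, set against B3LYP-D3(BJ)/def2-SVP, B3LYP-D3(BJ)/6-31G(d)//B3LYP-D3(BJ)/def2-SVP moves the barrier, counted from the reactant at its lowest located minimum, by 0.3 kcal/mol, which counts as about the same, both in electronic energy in the gas phase. Next, set against B3LYP-D3(BJ)/def2-SVP, M06-2X/6-311+G(d,p)//B3LYP-D3(BJ)/def2-SVP lowers the barrier, counted from the reactant at its lowest located minimum, by 1.7 kcal/mol, both in electronic energy in the gas phase. And set against B3LYP-D3(BJ)/def2-SVP, M06-2X/def2-TZVP//B3LYP-D3(BJ)/def2-SVP lowers the barrier, counted from the reactant at its lowest located minimum, by 2.9 kcal/mol, both in electronic energy in the gas phase.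

Last comes the medium: two solvents, each through two continuum models, all at the geometry's own level. Going from the gas phase to a conductor-like polarizable continuum model of acetonitrile at B3LYP-D3(BJ)/def2-SVP, in electronic energy, moves the barrier, counted from the reactant at its lowest located minimum, by 0.7 kcal/mol, which counts as about the same. With the other model of that solvent, going from the gas phase to the SMD (solvation model based on density) continuum model of acetonitrile at B3LYP-D3(BJ)/def2-SVP, in electronic energy, moves the barrier, counted from the reactant at its lowest located minimum, by 0.4 kcal/mol, which counts as about the same. Then, for the second solvent, going from the gas phase to a conductor-like polarizable continuum model of toluene at B3LYP-D3(BJ)/def2-SVP, in electronic energy, moves the barrier, counted from the reactant at its lowest located minimum, by 0.4 kcal/mol, which counts as about the same. The remaining case: going from the gas phase to the SMD (solvation model based on density) continuum model of toluene at B3LYP-D3(BJ)/def2-SVP, in electronic energy, moves the barrier, counted from the reactant at its lowest located minimum, by 0.1 kcal/mol, which counts as about the same.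

Now where the step leads. The step has a 1.0 kcal/mol reaction energy in electronic energy between the minima at the two ends of the path at B3LYP-D3(BJ)/def2-SVP in the gas phase. The path shows a 0.8 kcal/mol reaction energy in electronic energy between the minima at the two ends of the path at ωB97M-V/def2-TZVP//B3LYP-D3(BJ)/def2-SVP in the gas phase.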